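`N[c:8]1[cH:7][c:1](O)[nH][c:9]1O`

Bonds in play: C9-C1 to make, C9-C8, C8-C7 and C1-C7 to rework, all inside `N[c:8]1[cH:7][c:1](O)[nH][c:9]1O>>N[C:8]1=[CH:7][C:1]2(O)N[C:9]12O`. A carbon-carbon bond forms, an aromatic carbon-carbon bond becomes a double bond, two aromatic carbon-carbon bonds become single bonds and two aromatic carbon-nitrogen bonds become single bonds: this step and the other members of its class, steps that start from one molecule, taken from two public data sets and computed anew, share this pattern of bonds. For the class it counts which bonds change and which of them share an atom, nothing else in the molecule; no member has more than 9 non-hydrogen atoms.

The reactant is a pyrrole, one five-membered aromatic ring that reads round as the ring nitrogen, C1, C7, C8, C9 and back to the nitrogen. The nitrogen carries a hydrogen and stands between C1 and C9. As drawn, a hydroxy group sits on C1, a second hydroxy group on C9, an amino group on C8 and a hydrogen on C7. The drawing puts its double bonds at C9-C8 and C1-C7, with a single bond at C8-C7. There is one molecule here, neutral, with no formal charge on any atom.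

C9-C1 forms, joining the two carbons that flank the nitrogen. C9-C8 drops to a single bond, C1-C7 drops to a single bond, and C8-C7 rises to a double bond. The product is bicyclic: a three-membered ring of C1, C9 and the nitrogen shares the new C9-C1 bond with a four-membered ring of C1, C7, C8 and C9. C1 and C9 are saturated bridgehead carbons, each bearing a hydroxy group and bonded to the nitrogen, and C8 holds the amino group on its double bond to C7.

One level throughout, B3LYP-D3(BJ)/def2-SVP, gas phase, geometries and harmonic frequencies included; in this class one molecule passes through the saddle point; each barrier is taken from the minimum at the reactant end of the path. No vibration is ever at rest; what all of them keep at absolute zero is the zero-point energy, and its change enters the barrier. In electronic energy the barrier is 84.1 kcal/mol, with zero-point energy 81.8 kcal/mol: this step's correction comes to -2.3 kcal/mol. Counted over 58 of the class's steps, the correction has a median of -2.4 kcal/mol; the middle four fifths reach from -2.9 kcal/mol to -1.6 kcal/mol; the step told here lies inside that range. An estimate for a further step of the class: its electronic barrier with 2.4 kcal/mol taken off, give or take 0.8 kcal/mol; at least four counted steps in five bear that out. On this step the rule predicts 81.7 kcal/mol, the calculation finds 81.8 kcal/mol, 0.1 kcal/mol away, inside the margin.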